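`NC(=O)[C@H]1C[C@H:4]2[CH:3]=[CH:8][C@@H:1]1[C:6](=O)[O:5]2`

C1-C6 and C4-O5 are the two bonds I have to break in `NC(=O)[C@H]1C[C@H:4]2[CH:3]=[CH:8][C@@H:1]1[C:6](=O)[O:5]2>>O=[C:6]=[O:5].NC(=O)[C@H]1C[CH:4]=[CH:3][CH:8]=[CH:1]1`. I read the left side atom by atom. O5 is bonded to C4 and C6. C6 is bonded to C1 and carries the carbonyl oxygen. Cut both bonds, and C6, O5 and the carbonyl oxygen leave as `O=[C:6]=[O:5]`. What stays is `NC(=O)[C@@H]1[CH:1]=[CH:8][CH:3]=[CH:4]C1`, a six-membered ring with the amide group still on it. C1-C8 rises to a double bond. C3-C4 rises to a double bond. C8-C3 drops to a single bond. O5-C6 rises to a double bond. That settles the structures. As drawn, from left to right, this step is a retro-Diels-Alder loss of carbon dioxide from the bicyclic adduct of a 2-pyrone and an alkene.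

The saddle point and the minima on both sides were optimised at B3LYP-D3(BJ)/def2-SVP, in the gas phase. Every other level here is a single point on those structures. How high is the barrier at each level? What reaction energy does each level give? How far does each barrier stand from the one at the geometry's own level?

I need a convention in place now: energies are given in electronic energy at B3LYP-D3(BJ)/def2-SVP in the gas phase and a barrier is counted from the reactant at its lowest located minimum, unless something else is named. I start with a barrier of 30.4 kcal/mol at B3LYP-D3(BJ)/def2-SVP in the gas phase, in electronic energy, above the reactant at its lowest located minimum. Now I change the functional and keep the basis set. That gives a barrier of 35.6 kcal/mol at PBE0-D3(BJ)/def2-SVP//B3LYP-D3(BJ)/def2-SVP in the gas phase, in electronic energy, above the reactant at its lowest located minimum. I keep that functional and change the basis set. Now I have a barrier of 33.9 kcal/mol at PBE0-D3(BJ)/def2-TZVP//B3LYP-D3(BJ)/def2-SVP in the gas phase, in electronic energy, above the reactant at its lowest located minimum. Another functional comes next, with the first basis set again. I write down a barrier of 37.5 kcal/mol at ωB97X-D/def2-SVP//B3LYP-D3(BJ)/def2-SVP in the gas phase, in electronic energy, above the reactant at its lowest located minimum. Same functional, other basis set. That makes a barrier of 35.3 kcal/mol at ωB97X-D/def2-TZVP//B3LYP-D3(BJ)/def2-SVP in the gas phase, in electronic energy, above the reactant at its lowest located minimum. The last level differs in functional and basis set both. I note a barrier of 40.0 kcal/mol at M06-2X/6-31G(d)//B3LYP-D3(BJ)/def2-SVP in the gas phase, in electronic energy, above the reactant at its lowest located minimum.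

Now the other end of the path, the separate products against the reactant, in the same order. Back at the start, I write a reaction energy of -3.8 kcal/mol at B3LYP-D3(BJ)/def2-SVP in the gas phase, in electronic energy, between the separate, relaxed molecules of the two sides. The second functional brings a reaction energy of 3.2 kcal/mol at PBE0-D3(BJ)/def2-SVP//B3LYP-D3(BJ)/def2-SVP in the gas phase, in electronic energy, between the separate, relaxed molecules of the two sides. Its other basis set brings a reaction energy of -1.6 kcal/mol at PBE0-D3(BJ)/def2-TZVP//B3LYP-D3(BJ)/def2-SVP in the gas phase, in electronic energy, between the separate, relaxed molecules of the two sides. The third functional carries a reaction energy of -0.5 kcal/mol at ωB97X-D/def2-SVP//B3LYP-D3(BJ)/def2-SVP in the gas phase, in electronic energy, between the separate, relaxed molecules of the two sides. Its other basis set carries a reaction energy of -6.6 kcal/mol at ωB97X-D/def2-TZVP//B3LYP-D3(BJ)/def2-SVP in the gas phase, in electronic energy, between the separate, relaxed molecules of the two sides. The last single point closes with a reaction energy of 2.6 kcal/mol at M06-2X/6-31G(d)//B3LYP-D3(BJ)/def2-SVP in the gas phase, in electronic energy, between the separate, relaxed molecules of the two sides.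

Now I set each barrier against the geometry's own level, keeping the order. I begin with the second functional: from B3LYP-D3(BJ)/def2-SVP to PBE0-D3(BJ)/def2-SVP//B3LYP-D3(BJ)/def2-SVP the barrier, counted from the reactant at its lowest located minimum, rises by 5.2 kcal/mol; both barriers are in electronic energy in the gas phase. With its other basis set, from B3LYP-D3(BJ)/def2-SVP to PBE0-D3(BJ)/def2-TZVP//B3LYP-D3(BJ)/def2-SVP the barrier, counted from the reactant at its lowest located minimum, rises by 3.5 kcal/mol; both barriers are in electronic energy in the gas phase. Then the third functional: from B3LYP-D3(BJ)/def2-SVP to ωB97X-D/def2-SVP//B3LYP-D3(BJ)/def2-SVP the barrier, counted from the reactant at its lowest located minimum, rises by 7.1 kcal/mol; both barriers are in electronic energy in the gas phase. With its other basis set, from B3LYP-D3(BJ)/def2-SVP to ωB97X-D/def2-TZVP//B3LYP-D3(BJ)/def2-SVP the barrier, counted from the reactant at its lowest located minimum, rises by 4.9 kcal/mol; both barriers are in electronic energy in the gas phase. I finish with the remaining level: from B3LYP-D3(BJ)/def2-SVP to M06-2X/6-31G(d)//B3LYP-D3(BJ)/def2-SVP the barrier, counted from the reactant at its lowest located minimum, rises by 9.6 kcal/mol; both barriers are in electronic energy in the gas phase.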